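What sits on the atoms that react? The reaction as drawn is `C=CC[N+:2](=[CH2:5])[O-:7].FC(F)(F)[C:4]#[CH:3]>>C=CC[N:2]1[CH2:5][CH:3]=[C:4](C(F)(F)F)[O:7]1`.

The step drawn here, read from left to right, is a 1,3-dipolar cycloaddition of a nitrone to an alkyne.

What does the nitrone bring? In `C=CC[N+:2](=[CH2:5])[O-:7]`, an allyl group sits on N2, which bears a formal positive charge. N2 is double-bonded to C5, a methylene end, and single-bonded to O7, which bears a formal negative charge.

What does the alkyne bring? In `FC(F)(F)[C:4]#[CH:3]`, a triple bond joins C3, which carries one hydrogen, to C4, which carries the trifluoromethyl group.

Which new bonds are drawn? C5-C3 forms between the methylene end and the hydrogen-bearing alkyne carbon. O7-C4 forms between the nitrone oxygen and the alkyne carbon with the trifluoromethyl group.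

Which existing bonds change in the drawing? C5-N2 drops to a single bond. C3-C4, a triple bond in the alkyne, is a double bond in the product.

What is the product? `C=CC[N:2]1[CH2:5][CH:3]=[C:4](C(F)(F)F)[O:7]1` has a ring of five atoms, made up of N2, C5, C3, C4 and O7, with no formal charge on N2 or O7.

Every barrier is taken from the separated molecules; the geometries are those optimised in the gas phase, and a solvent model enters by single-point energies on them; the level is B3LYP-D3(BJ)/def2-SVP throughout, and the kind of energy is electronic.

For this step the calculation gives a barrier of 3.2 kcal/mol in the gas phase and of 5.1 kcal/mol in a conductor-like polarizable continuum model of acetonitrile; the shift with the change of medium is +1.9 kcal/mol.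

Taking the 473 counted steps of the class together, the barrier shifts by a median of +3.8 kcal/mol, in eight of ten steps by +2.3 kcal/mol to +5.1 kcal/mol; this step belongs to those counted and lies below that span.

Where a further step of this class comes in, add 3.8 kcal/mol to the value in the gas phase, and the result estimates that step's barrier in the conductor-like model of acetonitrile, in most cases within 1.5 kcal/mol, the farthest that the span runs from its median; no error of a continuum model is in that margin, only the spread of the shift.

This step's barrier by the rule is 3.2 kcal/mol plus 3.8 kcal/mol, which is 7.0 kcal/mol, and the calculation in the conductor-like model of acetonitrile has 5.1 kcal/mol, a distance of 1.9 kcal/mol, outside the margin; with nothing added the gap would be the same, 1.9 kcal/mol.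

How often such an estimate holds was counted on some computed cases of the class; for further cases it may hold less often.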